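Notes to self on `[H]/N=[C:1](\[C:5]#N)[C:6](=[O:9])[N:8](C)O>>C[N:8](O)[C:5]#N.N=[C:1]=[C:6]=[O:9]`. Begin with what sits where in the reactant `[H]/N=[C:1](\[C:5]#N)[C:6](=[O:9])[N:8](C)O`. C1 is the imine carbon: it has a double bond to an imine nitrogen that bears a hydrogen, it holds the cyano carbon C5, and it is bonded to the carbonyl carbon C6. C6 has the double bond to O9 and a single bond to N8. N8 bears a methyl group and a hydroxy group. The products are `C[N:8](O)[C:5]#N` and `N=[C:1]=[C:6]=[O:9]`. So the cyano group has changed hands: N8-C5 forms, C1-C5 breaks and N8-C6 breaks. The reacting atoms C1, C5, N8 and C6 make a ring of four atoms at the transition state.

Now the blind forecast, made from the structures alone. The forecaster reasoned that a four-centre exchange has poor orbital overlap, and it reasoned that one product is a high-energy cumulene, so it expected a high barrier. It thought the cyano carbon could take up the lone pair of N8 through its pi system, which should soften the barrier somewhat. The forecaster argued that N8 can reach C5 only with its lone pair, and that N8 would become ammonium-like if it kept C6. It therefore expected N8-C6 to be strongly stretched at the saddle point. The forecaster judged the bond from C1 to the cyano carbon to be strong, so it expected that bond to be stretched only a little. It concluded that N8-C6 would be further along than C1-C5 at the saddle point.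

The RGD1 data set gives the saddle point and the energies: electronic energies at B3LYP-D3/TZVP in the gas phase, each side as the set optimised it, each molecule on its own. Ours, on the set's geometries, are the bond orders (Wiberg, IAO basis) and the IAO charges, at B3LYP-D3(BJ)/def2-SVP. The set assigned the saddle point to this reaction with a trained classifier, and it reports no path followed from it at a DFT level.

What do the distances in the four-membered ring look like? The optimised saddle point has 1.45 Å for N8-C5 and 1.97 Å for C1-C5 and 1.72 Å for N8-C6 at the transition state. For the carbon-carbon bond, the forecast of 1.75 Å for C1-C5 came out 0.22 Å too short. The forecast of 2.10 Å for N8-C6 came out 0.38 Å too long.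

How far has each bond come? In shares of the bond-order change, N8-C5 has made 75% of its change in bond order, and N8-C6 has made 51% of its change in bond order. Between the two bonds at N8, N8-C5 is further along than N8-C6 at the transition state. The third share: C1-C5 has made 65% of its change in bond order at the transition state. Concerning the two breaking bonds, the blind forecast that N8-C6 would be further along than C1-C5 at the transition state has the numbers leaning against it: they put C1-C5 ahead, though not by enough on every measure for a firm call. In plain bond orders, the bond order of C1-C5 at the transition state, 0.37, is smaller than that of N8-C6, 0.60.

Where does the saddle point stand between the two sides? The transition state is late.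

Energies now. The calculation finds an 80.3 kcal/mol barrier above the reactant. On that height, the blind forecast of 78.0 kcal/mol for the barrier came out 2.3 kcal/mol too low. Comparing the two sides yields a 63.4 kcal/mol reaction energy. For the back reaction there is a reverse barrier above the separate products that comes to 16.9 kcal/mol.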